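What do you get when you swap the aryl group on one alkyne carbon of this cycloaddition, and does the bond at that carbon respond? Start with the 3-fluorophenyl member, drawn with its reacting atoms labelled: `O=C1CC[N+:8](=[CH2:3])[N-:7]1.C[C:6]#[C:4]c1cccc(F)c1>>C[C:6]1=[C:4](c2cccc(F)c2)[N:7]2C(=O)CC[N:8]2[CH2:3]1`. Read it from left to right. The five-membered ring on the left carries a positive N8 and a negative N7, and N8 is double-bonded to the methylene carbon C3. The alkyne has C6, with its methyl group, and C4, with the aryl group. Two bonds form, C3-C6 and N7-C4, and a new five-membered ring closes. C3-N8 drops to a single bond, and C6-C4 ends up as a double bond.

Now make the one change. The alkyne partner becomes `C[C:6]#[C:4]c1c(F)c(F)c(F)c(F)c1F`, the pentafluorophenyl member, with fluorine on all five free ring positions. Where does that group sit? Directly on C4, an atom that gains a bond. C6 carries the methyl group in both members.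

So you have some open questions. What happens to the barrier? Which new bond has come further at the transition state, and how evenly do the two move? Where does each step end?

The setting, unless another is named: electronic energy, ωB97M-V/def2-TZVP//B3LYP-D3(BJ)/def2-SVP, the gas phase, with a barrier measured from the complex of the two partners. Set the two members side by side, and going from the pentafluorophenyl member to the 3-fluorophenyl member raises the barrier in electronic energy above the complex of the two partners at ωB97M-V/def2-TZVP//B3LYP-D3(BJ)/def2-SVP in the gas phase by 2.1 kcal/mol, from 18.3 kcal/mol to 20.4 kcal/mol.

Turn next to the transition states. By bond order is meant the Wiberg bond order in the IAO basis, at B3LYP-D3(BJ)/def2-SVP. Take N7-C4, the bond that closes on the carbon carrying the changed group, and hold it against C3-C6. Which one has come further? Begin with the member you met at the start: at the transition state of the 3-fluorophenyl member, C3-C6 is further along than N7-C4. For the other member, C3-C6 is further along than N7-C4 at the transition state of the pentafluorophenyl member.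

And the distances, and the share of the change in bond order? The two members are about the same in the C3-C6 distance, the N7-C4 distance and the mean share of their change in bond order that the two forming bonds have made, all at the transition state. What about the evenness of the two bonds? The synchronicity at the transition state of the pentafluorophenyl member, 0.57, is smaller than that at the transition state of the 3-fluorophenyl member, 0.65. Where on the path do these saddle points stand? The transition state is early in both members.

Now go to the end of the path: the reaction energy in electronic energy between the minima at the two ends of the path at ωB97M-V/def2-TZVP//B3LYP-D3(BJ)/def2-SVP in the gas phase for the 3-fluorophenyl member, -47.2 kcal/mol, is lower than that for the pentafluorophenyl member, -45.6 kcal/mol.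

One more view of the barrier remains, at the level of the geometries. There the 3-fluorophenyl member has a 16.6 kcal/mol barrier in electronic energy above the complex of the two partners at B3LYP-D3(BJ)/def2-SVP in the gas phase for the 3-fluorophenyl member. The pentafluorophenyl member has a 14.8 kcal/mol barrier in electronic energy above the complex of the two partners at B3LYP-D3(BJ)/def2-SVP in the gas phase for the pentafluorophenyl member.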